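`COC(=O)[C:1]1=[C:6](C(F)(F)F)[N:9](C)[C:3](=[O:7])[C:10]1=O>>COC(=O)[C:1](/[C:6](C(F)(F)F)=[N:9]/C)=[C:10]=O.[C-:3]#[O+:7]`

`COC(=O)[C:1]1=[C:6](c2ccccn2)[N:9](C)[C:3](=[O:7])[C:10]1=[O:5]>>COC(=O)[C:1](/[C:6](c1ccccn1)=[N:9]/C)=[C:10]=[O:5].[C-:3]#[O+:7]`

As drawn, from left to right, either reaction is a loss of carbon monoxide from a pyrrole-2,3-dione to an imidoylketene.

Same in the trifluoromethyl member and the 2-pyridyl member: the reactant is a five-membered ring of one nitrogen and four carbons. Going round it, C1 carries the methyl ester group and has a double bond to C6. C6 is bonded to N9, which carries a methyl group and is bonded to C3. C3 is a carbonyl carbon with O7 on it. C10, also a carbonyl carbon, is bonded to C3 and closes the ring back to C1.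

Two bonds break, N9-C3 and C3-C10, and no new bond joins two atoms that were apart. C3 leaves the ring with O7 still on it, as carbon monoxide, and C3-O7 is drawn there as a triple bond. The ring is now an open chain. N9-C6 rises to a double bond, C10-C1 rises to a double bond, and C1-C6 drops to a single bond. The chain product is the imidoylketene, with its ketene end at C10 and its imine nitrogen at N9.

The one change is the group on C6: trifluoromethyl in one member, 2-pyridyl in the other. C6 keeps all its neighbours, and it is bonded directly to N9, the atom that loses C3.

The kind of energy and the medium stay the same throughout: electronic energy, in the gas phase; the zero of both barriers is the reactant at its lowest located minimum; each structure is the one optimised at B3LYP-D3(BJ)/def2-SVP, whatever the level of its energy; which barrier is the lower is said only for gaps over 1.0 kcal/mol.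

At B3LYP-D3(BJ)/def2-SVP, the trifluoromethyl member has a barrier of 43.3 kcal/mol and the 2-pyridyl member one of 46.7 kcal/mol; the trifluoromethyl member's is the lower by 3.4 kcal/mol.

The barriers at B3LYP-D3(BJ)/def2-TZVP are 38.6 kcal/mol for the trifluoromethyl member and 41.4 kcal/mol for the 2-pyridyl member; the trifluoromethyl member's is the lower by 2.8 kcal/mol.

With the change of level the trifluoromethyl member's barrier moves by -4.7 kcal/mol and the 2-pyridyl member's by -5.3 kcal/mol; the gap, the 2-pyridyl member's barrier less the trifluoromethyl member's, goes from +3.4 kcal/mol to +2.8 kcal/mol: a move of 0.6 kcal/mol.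

Among 202 counted pairs that 139 reactions of the class form, 5.1 kcal/mol is the median size of a barrier's move and 0.3 kcal/mol that of a gap's; eight of ten gaps move by 0.5 kcal/mol or less; of the 139 pairs whose gap is called at B3LYP-D3(BJ)/def2-SVP, the order is kept at B3LYP-D3(BJ)/def2-TZVP by 126, turned round by none and too close to call for 13; the count holds this pair too.

Where a further pair of the class comes in, the gap at B3LYP-D3(BJ)/def2-TZVP is usually found within 0.5 kcal/mol of the gap at B3LYP-D3(BJ)/def2-SVP; the barriers themselves move at least twice as far: 5.1 kcal/mol in the median against 0.3 kcal/mol; what is counted is how the change of level carries through a pair, not the error of either level.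

For this pair the gap's move is 0.6 kcal/mol: beyond the 0.5 kcal/mol of eight in ten; the trifluoromethyl member has the lower barrier at B3LYP-D3(BJ)/def2-SVP and at B3LYP-D3(BJ)/def2-TZVP alike: the order holds.

How often such an estimate holds was counted on some computed cases of the class; for further cases it may hold less often.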